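The reactant end of the path holds two separate molecules, `O=[C:8]=[C:4](F)F` and `COC(C[C:1]#[CH:2])OC`. In the ketene, C8 carries the oxygen atom and is doubly bonded to C4, and C4 bears both fluorine atoms. In the alkyne, C1 and C2 share a triple bond; C2 is the terminal carbon and carries a hydrogen atom, while C1 carries a methylene group, which leads on to a carbon bearing two methoxy groups. The drawn reaction joins these two molecules: `O=[C:8]=[C:4](F)F.COC(C[C:1]#[CH:2])OC>>COC(C[C:1]1=[CH:2][C:8](=O)[C:4]1(F)F)OC`. The step drawn here, read from left to right, is a [2+2] cycloaddition of a ketene with an alkyne to a cyclobutenone. Two bonds form, C4-C1 and C8-C2. Each alkyne carbon thus finds a partner in the ketene: C1 joins C4 and C2 joins C8. C4-C8 drops to a single bond. On the product side, C1 and C2 are joined by a double bond, C8 carries the oxygen atom as a carbonyl group, and C4 still bears both fluorine atoms. C2 keeps its hydrogen atom, and the methylene group stays on C1. The product holds a four-membered ring of carbon atoms. The drawing fixes which atoms join; it leaves open how high the path climbs and how the bonds share the work.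

Here the level is B3LYP-D3(BJ)/def2-SVP in the gas phase, energies are told in electronic energy and a barrier is measured from the complex of the two partners, save where something else is named. The bond orders are of Wiberg's kind, in the IAO basis. Along the path, the pairs to watch are C4 with C1 and C8 with C2. 2% into the stretch of the path in which the bonds change, the electronic energy at B3LYP-D3(BJ)/def2-SVP in the gas phase stands at 5.7 kcal/mol above the complex of the two partners; C4-C1 is 3.00 Å long (bond order 0.01), C8-C2 is 2.42 Å long (0.10). How high is the barrier? The transition state carries an 8.6 kcal/mol barrier at B3LYP-D3(BJ)/def2-SVP in the gas phase, in electronic energy, above the complex of the two partners. Beside it stands a 10.8 kcal/mol barrier at ωB97M-V/def2-TZVP//B3LYP-D3(BJ)/def2-SVP in the gas phase, in electronic energy, above the complex of the two partners. Where on the path does that transition state lie? 18% of the stretch of the path in which the bonds change lies before the transition state. Early or late is judged here by the bond orders: on average the two forming bonds have come 20% of their way at the transition state (early under 40%, late over 60%), which makes it early; the place on the way, in per cent of the stretch, is a second measure. The path runs in two stages through a single transition state, with no minimum between them. Which of the two new bonds has come further there? At the transition state, C8-C2 is further along than C4-C1. Do C4-C1 and C8-C2 change together, or one after the other? Along the path C4-C1 lags behind C8-C2. C8-C2 is half changed at 23% of the stretch of the path in which the bonds change, and C4-C1 is half changed at 68% of that stretch. The new bond between C4 and C1 is the one to watch now. 76% into the stretch of the path in which the bonds change, the electronic energy at B3LYP-D3(BJ)/def2-SVP in the gas phase stands at 10.2 kcal/mol below the complex of the two partners; C4-C1 is 2.08 Å long (bond order 0.59), C8-C2 is 1.51 Å long (0.94). The point at 76% of that stretch is not the path's end: its energy stands 57.1 kcal/mol above the minimum at the product end of the path. The step carries a reaction energy of -67.3 kcal/mol at B3LYP-D3(BJ)/def2-SVP in the gas phase, in electronic energy, between the minima at the two ends of the path.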